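`C=C/[CH:2]=[CH:5]\[CH:6]=[CH:4]/[CH2:9]c1cccc(C#N)c1`

Which bonds among H9, C2 and C9 have to be made and broken in `C=C/[CH:2]=[CH:5]\[CH:6]=[CH:4]/[CH2:9]c1cccc(C#N)c1>>C=C[CH2:2]/[CH:5]=[CH:6]\[CH:4]=[CH:9]\c1cccc(C#N)c1`?

As drawn, from left to right, this step is a [1,5]-sigmatropic hydrogen shift.

The bond H9-C9 breaks and the bond H9-C2 forms. These are the two bonds that the drawing makes and breaks; every other change in the step is one of bond order.

What is the reactant? It is a neutral open chain of carbons with a substituted benzene ring at one end. Starting from the methylene end of the chain, a vinyl group stands on C2. C2 is double-bonded to C5, C5 is singly bonded to C6, C6 is double-bonded to C4, and C4 is singly bonded to C9. The double bonds between C2 and C5 and between C6 and C4 are both drawn cis.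

What stands at the two carbons that exchange H9? C9 is a saturated carbon: it bears H9, another hydrogen, C4 and the benzene ring, and that ring carries a cyano group meta to C9. C2 bears one hydrogen, the vinyl group and C5.

What is new in the product? C5-C2 drops to a single bond, C6-C5 rises to a double bond, C4-C6 drops to a single bond and C9-C4 rises to a double bond. C2 is now a saturated carbon bearing the former H9, another hydrogen, the vinyl group and C5. C9 now bears one hydrogen and the benzene ring. The new double bond between C5 and C6 is drawn cis, and the new one between C4 and C9 is drawn trans.

Geometries from B3LYP-D3(BJ)/def2-SVP; on them electronic energies in the gas phase, barriers from the reactant at its lowest located minimum. The barrier of this step: 36.0 kcal/mol at B3LYP-D3(BJ)/def2-SVP; 37.6 kcal/mol at B3LYP-D3(BJ)/def2-TZVP; the move, +1.6 kcal/mol. In its class, 502 steps computed alike, the same change comes to +1.4 kcal/mol in the median and to between +0.7 kcal/mol and +1.9 kcal/mol in eight of ten: this step lies inside that span. The barrier at B3LYP-D3(BJ)/def2-SVP with the class's median added came within 0.7 kcal/mol of the barrier at B3LYP-D3(BJ)/def2-TZVP in eight of ten or more of these steps: allow for as much on a next step of the class. On this step itself 36.0 kcal/mol with the median added gives 37.4 kcal/mol, 0.2 kcal/mol from the 37.6 kcal/mol at B3LYP-D3(BJ)/def2-TZVP: within that allowance.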